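Drawn structures first: `COC(=O)[N:7]=[N+:3]=[N-:9]` and `CCO[C:6]1=[CH:2]CCC1`. In the azide, N7 carries the ester group, N3 is the central nitrogen and N9 is the bare terminal nitrogen. In the partner the ring has five carbons. C6 carries the ethoxy group, and C2 is its neighbour across the double bond, with one hydrogen and a ring methylene on it. The two azide ends can pair with the two double-bond ends in two ways, and each way is named for where the ethoxy-bearing carbon ends up.

Ethoxy-bearing carbon at terminal nitrogen: N7-C2 and N9-C6 form, as in `COC(=O)[N:7]=[N+:3]=[N-:9].CCO[C:6]1=[CH:2]CCC1>>CCO[C@@:6]12CCC[C@@H:2]1[N:7](C(=O)OC)[N:3]=[N:9]2`. Ethoxy-bearing carbon at substituted nitrogen: N7-C6 and N9-C2 form, as in `COC(=O)[N:7]=[N+:3]=[N-:9].CCO[C:6]1=[CH:2]CCC1>>CCO[C@:6]12CCC[C@H:2]1[N:9]=[N:3][N:7]2C(=O)OC`. Same atoms, crossed partners. On each path C2-C6 drops to a single bond, N7-N3 drops to a single bond, and a five-membered ring of C2, C6, N9, N3 and N7 closes. The ethoxy group stays on C6 and the ester group stays on N7. What changes between the two products is which azide end sits on C6.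

What would one expect from the structures alone? The forecaster reasoned that the ethoxy group would push electron density into the double bond and concentrate nucleophilic character on C2. It reasoned that the ester group would make the azide a good electron acceptor. The forecaster argued that conjugation with the carbonyl would deactivate N7 as an electrophile and that the empty orbital would have its largest lobe on N9. Pairing C2 with N9 should then give the orbital match, with C6 left to take up positive charge beside the oxygen. The other pairing should offer neither that match nor that charge stabilization. The forecaster expected that the ethoxy-bearing carbon at substituted nitrogen path would win, with a clear gap to the other.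

Here the level is ωB97M-V/def2-TZVP//B3LYP-D3(BJ)/def2-SVP in the gas phase, energies are told in electronic energy and a barrier is measured from the separated molecules, save where something else is named. The blind forecast that the ethoxy-bearing carbon at substituted nitrogen path would have the lower barrier holds: the barrier in electronic energy above the separated molecules at ωB97M-V/def2-TZVP//B3LYP-D3(BJ)/def2-SVP in the gas phase on the ethoxy-bearing carbon at terminal nitrogen path, 24.2 kcal/mol, is higher than that on the ethoxy-bearing carbon at substituted nitrogen path, 15.2 kcal/mol. On the size of the gap, the blind forecast of 5.0 kcal/mol for the gap by which the ethoxy-bearing carbon at substituted nitrogen path would lie below the other, both barriers taken in electronic energy above the separated molecules at ωB97M-V/def2-TZVP//B3LYP-D3(BJ)/def2-SVP in the gas phase, came out 4.0 kcal/mol too small.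

Now each path up to its saddle point. Charges are IAO charges and bond orders are Wiberg bond orders in the IAO basis, at B3LYP-D3(BJ)/def2-SVP. At each transition state the reacting atoms form a ring of five atoms. One saddle point shows lengths of 2.19 Å for N7-C2 and 2.25 Å for N9-C6 at the transition state of the ethoxy-bearing carbon at terminal nitrogen path. The other shows lengths of 2.44 Å for N7-C6 and 2.07 Å for N9-C2 at the transition state of the ethoxy-bearing carbon at substituted nitrogen path. At the transition state of the ethoxy-bearing carbon at substituted nitrogen path, N7-C6 is less advanced than N9-C2. For the place along the path, the transition state is early in both paths.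

With both saddle points in hand, the paths can be set side by side. The ethoxy-bearing carbon at substituted nitrogen path is favoured over the ethoxy-bearing carbon at terminal nitrogen path, of the paths computed. In numbers, the barrier in electronic energy above the separated molecules at ωB97M-V/def2-TZVP//B3LYP-D3(BJ)/def2-SVP in the gas phase of the ethoxy-bearing carbon at terminal nitrogen path lies 9.0 kcal/mol above that of the ethoxy-bearing carbon at substituted nitrogen path. A second pair of barriers goes alongside: the barrier in electronic energy above the separated molecules at B3LYP-D3(BJ)/def2-SVP in the gas phase on the ethoxy-bearing carbon at substituted nitrogen path, 7.0 kcal/mol, is lower than that on the ethoxy-bearing carbon at terminal nitrogen path, 15.9 kcal/mol. Then the products: the reaction energy in electronic energy between the separate, relaxed molecules of the two sides at ωB97M-V/def2-TZVP//B3LYP-D3(BJ)/def2-SVP in the gas phase on the ethoxy-bearing carbon at substituted nitrogen path, -33.7 kcal/mol, and that on the ethoxy-bearing carbon at terminal nitrogen path, -33.4 kcal/mol, are about the same.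

The transition states also carry a charge contrast at each azide end. At N7, the charge on N7 at the transition state of the ethoxy-bearing carbon at terminal nitrogen path, -0.22 e, is more positive than that at the transition state of the ethoxy-bearing carbon at substituted nitrogen path, -0.31 e. At N9, the charge on N9 at the transition state of the ethoxy-bearing carbon at terminal nitrogen path, -0.17 e, is more negative than that at the transition state of the ethoxy-bearing carbon at substituted nitrogen path, -0.12 e. Does the barrier go with the charge on N7 at the transition state in this pair? In this pair the lower barrier in electronic energy above the separated molecules at ωB97M-V/def2-TZVP//B3LYP-D3(BJ)/def2-SVP in the gas phase goes with the more negative charge on N7 at the transition state.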